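What has to be known before any barrier can be trusted? Start with what the drawing settles: `Br[c:1]1o[cH:3][cH:8][cH:5]1.c1cc(C[CH:2]=[O:6])co1>>Br[C@:1]12O[C@H:3]([CH:8]=[CH:5]1)[O:6][C@H:2]2Cc1ccoc1`. In `Br[c:1]1[cH:5][cH:8][cH:3]o1` a bromine sits on C1, and the ring oxygen joins C1 to C3, which carries hydrogen. In `[O:6]=[CH:2]Cc1ccoc1` the carbonyl carbon C2 carries hydrogen and a methylene group, and that methylene links it to a second ring of five atoms, which holds no labelled atom. The step drawn here, read from left to right, is a hetero-Diels-Alder reaction of a diene with a heterodienophile. Two bonds form: C1-C2 and C3-O6. C2-O6 drops to a single bond. C1-C5 and C8-C3 drop to single bonds as well, and C5-C8 rises to a double bond. At the exo transition state the reacting atoms form a ring of six atoms.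

How high is the barrier of this step? Which number deserves that name? Does that number stay put when the kind of energy, the method or the medium changes? And where does the step end?

A number means nothing until its terms are stated, and here they are: the setting, unless another is named: electronic energy, ωB97M-V/def2-TZVP//B3LYP-D3(BJ)/def2-SVP, the gas phase, with a barrier measured from the separated molecules. In those terms the calculation arrives at a barrier of 24.8 kcal/mol at ωB97M-V/def2-TZVP//B3LYP-D3(BJ)/def2-SVP in the gas phase, in electronic energy, above the separated molecules.

Is a bare electronic figure enough? The next kind of energy brings a barrier of 26.4 kcal/mol at ωB97M-V/def2-TZVP//B3LYP-D3(BJ)/def2-SVP in the gas phase, in electronic energy with zero-point energy, above the separated molecules. Then comes a barrier of 25.6 kcal/mol at ωB97M-V/def2-TZVP//B3LYP-D3(BJ)/def2-SVP in the gas phase, in enthalpy, above the separated molecules. What about free energy? The calculation places it at a barrier of 40.4 kcal/mol at ωB97M-V/def2-TZVP//B3LYP-D3(BJ)/def2-SVP in the gas phase, in free energy (harmonic, 1 atm), above the separated molecules. Does the handling of low modes matter? Here the answer is a barrier of 41.1 kcal/mol at ωB97M-V/def2-TZVP//B3LYP-D3(BJ)/def2-SVP in the gas phase, in free energy (low modes after Grimme, 1 atm), above the separated molecules.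

One convention remains to be checked. The standard state names the fixed pressure or concentration at which every species is counted, and for dissolved molecules that reference is a concentration. On that footing the harmonic treatment yields a barrier of 38.6 kcal/mol at ωB97M-V/def2-TZVP//B3LYP-D3(BJ)/def2-SVP in the gas phase, in free energy (harmonic, 1 M), above the separated molecules. The low-mode treatment yields a barrier of 39.2 kcal/mol at ωB97M-V/def2-TZVP//B3LYP-D3(BJ)/def2-SVP in the gas phase, in free energy (low modes after Grimme, 1 M), above the separated molecules.

Does the gap between the kinds look alike at another level? Going from electronic energy to free energy (harmonic, 1 atm) at B3LYP-D3(BJ)/def2-SVP in the gas phase raises the barrier, counted from the separated molecules, by 15.6 kcal/mol.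

What happens if the method alone changes? Keeping the structures of the saddle point and of the minima on both sides as B3LYP-D3(BJ)/def2-SVP gave them, the barrier in electronic energy above the separated molecules in the gas phase is 22.9 kcal/mol at B3LYP-D3(BJ)/def2-SVP, 31.1 kcal/mol at B3LYP/6-31G(d), 21.4 kcal/mol at B3LYP-D3(BJ)/6-31G(d), 19.8 kcal/mol at PBE0-D3(BJ)/def2-SVP and 24.8 kcal/mol at ωB97M-V/def2-TZVP. Each shift needs its own check. Taking the unchanged functional with its dispersion term removed and a new basis set, going from B3LYP-D3(BJ)/def2-SVP to B3LYP/6-31G(d)//B3LYP-D3(BJ)/def2-SVP, in electronic energy in the gas phase, raises the barrier, counted from the separated molecules, by 8.2 kcal/mol. With the dispersion term kept, going from B3LYP-D3(BJ)/def2-SVP to B3LYP-D3(BJ)/6-31G(d)//B3LYP-D3(BJ)/def2-SVP, in electronic energy in the gas phase, lowers the barrier, counted from the separated molecules, by 1.5 kcal/mol. With a change of functional, going from B3LYP-D3(BJ)/def2-SVP to PBE0-D3(BJ)/def2-SVP//B3LYP-D3(BJ)/def2-SVP, in electronic energy in the gas phase, lowers the barrier, counted from the separated molecules, by 3.1 kcal/mol.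

Does a surrounding continuum alter the number? For the polar medium, the barrier, counted from the separated molecules, moves by 0.6 kcal/mol on the way from the gas phase into a conductor-like polarizable continuum model of acetonitrile, at B3LYP-D3(BJ)/def2-SVP, in electronic energy: the two values count as about the same, and the barrier, counted from the separated molecules, moves by 0.7 kcal/mol on the way from the gas phase into the SMD (solvation model based on density) continuum model of acetonitrile, at B3LYP-D3(BJ)/def2-SVP, in electronic energy: the two values count as about the same. For the second medium, the barrier, counted from the separated molecules, moves by 0.2 kcal/mol on the way from the gas phase into a conductor-like polarizable continuum model of toluene, at B3LYP-D3(BJ)/def2-SVP, in electronic energy: the two values count as about the same, and the barrier, counted from the separated molecules, moves by 0.8 kcal/mol on the way from the gas phase into the SMD (solvation model based on density) continuum model of toluene, at B3LYP-D3(BJ)/def2-SVP, in electronic energy: the two values count as about the same.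

Where does the step lead? The calculation assigns a reaction energy of 12.2 kcal/mol at B3LYP-D3(BJ)/def2-SVP in the gas phase, in electronic energy, between the minima at the two ends of the path. The step shows a reaction energy of 5.9 kcal/mol at ωB97M-V/def2-TZVP//B3LYP-D3(BJ)/def2-SVP in the gas phase, in electronic energy, between the minima at the two ends of the path.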